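`COC(=O)c1ccccc1-[c:4]1[n:2][n:9][n:8](C)[n:5]1`

C4-N2 and N8-N9 are the two bonds that break in `COC(=O)c1ccccc1-[c:4]1[n:2][n:9][n:8](C)[n:5]1>>COC(=O)c1ccccc1[C:4]#[N+:5][N-:8]C.[N:2]#[N:9]`. As drawn, from left to right, this step is a loss of dinitrogen from a 2,5-disubstituted tetrazole to a nitrile imine. Nothing is joined on the right of the arrow that was not already joined on the left: C4-N5 and N9-N2 are both bonds of the reactant's ring, and each is drawn as a triple bond on the product side.

The reactant is one molecule, a tetrazole: a five-membered ring of four nitrogens and one carbon. Going round the ring, the atoms run C4, N2, N9, N8, N5 and back to C4. The ring carries two substituents. N8 bears a methyl group, and C4 bears a benzene ring. That benzene ring has a methyl ester group on the carbon next to the one attached to C4, an ortho arrangement. N2, N9 and N5 carry no substituent; each is bonded to ring atoms alone.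

The two cuts fall on either side of the N9-N2 pair, with C4-N2 on one side and N8-N9 on the other. That pair leaves as a separate molecule of dinitrogen. The rest is an open chain in which N5 has a formal plus charge and N8 a formal minus charge. N5 and N8 stay joined, and N8 keeps its methyl group. C4 now bears the benzene ring and its triple bond to N5. The benzene ring and the ester group are drawn the same on both sides of the arrow.

Electronic energies in the gas phase, barriers from the reactant at its lowest located minimum; both levels on geometries from B3LYP-D3(BJ)/def2-SVP. The barrier of this step: 43.1 kcal/mol at B3LYP-D3(BJ)/def2-SVP; 39.8 kcal/mol at B3LYP-D3(BJ)/def2-TZVP; the move, -3.3 kcal/mol. Among the 125 steps of its class computed alike the median move is -3.5 kcal/mol; between -3.8 kcal/mol and -3.2 kcal/mol lie eight of ten: this step lies inside that span. Add the class's median to a barrier at B3LYP-D3(BJ)/def2-SVP: in eight of ten or more of these steps the sum lay within 0.3 kcal/mol of the barrier at B3LYP-D3(BJ)/def2-TZVP; on a next step of the class allow for as much. Held against this step: the sum, 39.6 kcal/mol, lies 0.2 kcal/mol from the barrier at B3LYP-D3(BJ)/def2-TZVP, 39.8 kcal/mol: inside the allowance.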